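A: Picture the first glance at the drawing: `C/[N:1]=[CH:3]/[CH:5]=[C:6](/c1cc(F)cc(F)c1)[O:2][C:9](C)=O>>C[N:1](/[CH:3]=[CH:5]\[C:6](c1cc(F)cc(F)c1)=[O:2])[C:9](C)=O`. The forecaster reasoned at once that the acetyl carbon C9 would leave the enol oxygen O2 and settle on the imine nitrogen N1.

B: Read the two sides for me.

A: On the left, N1 carries a methyl group and a double bond to C3. C3 is joined to C5, C5 has a double bond to C6, and C6 bears the difluorophenyl ring and O2. O2 carries the acetyl group through C9. On the right, N1 carries the methyl group, C3 and the acetyl group. C3 has a double bond to C5, and C6 is a ketone carbon with a double bond to O2.

B: So what must change?

A: N1-C9 forms and O2-C9 breaks. Along the chain, N1-C3 drops to a single bond, C3-C5 rises to a double bond, C5-C6 drops to a single bond and C6-O2 rises to a double bond. As drawn, from left to right, this step is a 1,5-shift of an acyl group from oxygen to nitrogen.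

B: What did the forecaster make of the driving force?

A: It reasoned that an amide carbon-nitrogen bond would replace an enol ester carbon-oxygen bond. It argued that O2 would end as a ketone carbonyl conjugated with the difluorophenyl ring. The forecaster judged that the step would be strongly downhill.

B: And what would the climb cost?

A: The forecaster thought the imine nitrogen would be a moderate nucleophile. It assumed that the tetrahedral center at C9 would have to be built without assistance. It pictured the shift as running without any proton relay or solvent. The forecaster inferred its figure for the barrier from those costs.

B: What geometry did it picture at the top?

A: The forecaster reasoned that a step this far downhill should have its forming bond still long at the transition state. It expected the breaking bond to be only moderately stretched. It concluded that the transition state would be central.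

B: Then let us go to the calculation, beginning with the energies.

A: What follows is enthalpy at ωB97M-V/def2-TZVP on geometries from B3LYP-D3(BJ)/def2-SVP in the gas phase wherever nothing else is named, with each barrier counted from the reactant at its lowest located minimum. The energy account opens with a reaction energy of -8.3 kcal/mol in enthalpy between the separate, relaxed molecules of the two sides at ωB97M-V/def2-TZVP//B3LYP-D3(BJ)/def2-SVP in the gas phase.

B: How high is the step itself?

A: The barrier in enthalpy above the reactant at its lowest located minimum in the gas phase, always with the saddle point and the minima on both sides as optimised at B3LYP-D3(BJ)/def2-SVP, comes to 6.8 kcal/mol at B3LYP-D3(BJ)/def2-SVP, 10.5 kcal/mol at M06-2X/def2-TZVP, 5.4 kcal/mol at PBE0-D3(BJ)/def2-SVP, 7.7 kcal/mol at PBE0-D3(BJ)/def2-TZVP and 10.0 kcal/mol at ωB97M-V/def2-TZVP. The blind forecast of 24.0 kcal/mol for the barrier in enthalpy above the reactant at its lowest located minimum at ωB97M-V/def2-TZVP//B3LYP-D3(BJ)/def2-SVP in the gas phase lies 14.0 kcal/mol over the calculated value.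

B: Now the two bonds of the exchange. Start with the one that forms.

A: The calculation has N1-C9 at 1.41 Å at the product end of the path and N1-C9 at 1.86 Å at the transition state. The forecast of 2.00 Å for N1-C9 is 0.14 Å longer than the calculated value and counts as a hit.

B: And the bond that breaks?

A: The optimised structures give O2-C9 at 1.38 Å at the reactant end of the path and O2-C9 at 1.55 Å at the transition state. On that distance, the forecast of 1.72 Å for O2-C9 is 0.17 Å longer than the calculated value.

B: What do the electrons do at that point?

A: The bond orders are of Wiberg's kind, in the IAO basis and the charges are IAO charges, at B3LYP-D3(BJ)/def2-SVP. The saddle point of the exchange carries an N1-C9 bond order of 0.45 at the transition state and an O2-C9 bond order of 0.68. Along the chain stand an N1-C3 bond order of 1.65 and a C3-C5 bond order of 1.24. Toward O2 come a C5-C6 bond order of 1.49 and a C6-O2 bond order of 1.21.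

B: And the charges on the three atoms of the exchange?

A: For the nitrogen, the path runs from N1 with a charge of -0.27 e at the reactant end of the path to N1 with a charge of -0.18 e at the transition state. The oxygen goes from O2 with a charge of -0.33 e at the reactant end of the path to O2 with a charge of -0.37 e at the transition state. The acetyl carbon goes from C9 with a charge of 0.54 e at the reactant end of the path to C9 with a charge of 0.51 e at the transition state.

B: Where does that put the saddle point on the path?

A: For the forming bond, N1-C9 stands at 40% of its change in bond order. For the breaking bond, O2-C9 stands at 30% of its change in bond order. On average the two forming and breaking bonds stand at 35% of their change in bond order. The look of the saddle point: the blind forecast that the transition state would be central does not hold: the transition state is early.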